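`CSc1ccc([N:3]=[N+:5]=[N-:6])cc1.N#C[C:2](C#N)=[CH2:9]`

The bonds we have to make are N3-C9 and N6-C2, and the step on our board is `CSc1ccc([N:3]=[N+:5]=[N-:6])cc1.N#C[C:2](C#N)=[CH2:9]>>CSc1ccc([N:3]2[N:5]=[N:6][C:2](C#N)(C#N)[CH2:9]2)cc1`. Let us read it slowly, from left to right. The molecule on the left is an azide: a benzene ring with a methylthio group on one carbon and, para to that group, a chain of three nitrogens. N3 is the nitrogen bonded to the ring, N5 is the central nitrogen with the formal positive charge, and N6 is the terminal nitrogen with the formal negative charge. The molecule beside it is an alkene: C2 carries two cyano groups and C9 is a methylene end.

Now we match the ends. N3 meets C9 and N6 meets C2, so the carbon with the two cyano groups ends up bonded to the terminal nitrogen, and the methylene carbon ends up bonded to the nitrogen that holds the benzene ring. C9-C2 drops to a single bond, and so does N3-N5. N5-N6 is drawn double on the left and double on the right. The new ring on the right has five atoms, three nitrogens and two carbons. As drawn, from left to right, this step is a 1,3-dipolar cycloaddition of an azide to an alkene.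

To walk along the path from the reactant end to the product end we need a scale for energy and a measure for bonds. What follows is electronic energy at B3LYP-D3(BJ)/def2-SVP in the gas phase wherever nothing else is named, with each barrier counted from the complex of the two partners. Charges are IAO charges and bond orders are Wiberg bond orders in the IAO basis.

Our eyes go to N3 and C9, and to N6 and C2, the pairs that have to meet. 2% into the stretch of the path in which the bonds change, the electronic energy at B3LYP-D3(BJ)/def2-SVP in the gas phase stands at 6.2 kcal/mol above the complex of the two partners; N3-C9 is 2.44 Å long (bond order 0.09), N6-C2 is 2.85 Å long (0.03).

Where does the transition state lie? The transition state lies at 46% of the stretch of the path in which the bonds change.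

How high does the path reach there? The climb comes out as a 16.9 kcal/mol barrier in electronic energy above the complex of the two partners at B3LYP-D3(BJ)/def2-SVP in the gas phase. Beside it the calculation also gives a 19.9 kcal/mol barrier in electronic energy above the complex of the two partners at ωB97M-V/def2-TZVP//B3LYP-D3(BJ)/def2-SVP in the gas phase.

How far have N3-C9 and N6-C2 come at that point, counted in bond order? The two forming bonds have made 37% of their change in bond order at the transition state, on average: by that measure (under 40% early, over 60% late) it is early; where it lies on the way, in per cent of the stretch, is another measure. The path runs in one stage.

We come back to the atoms N3, C9, N6 and C2. 99% into the stretch of the path in which the bonds change, the electronic energy at B3LYP-D3(BJ)/def2-SVP in the gas phase stands at 4.6 kcal/mol below the complex of the two partners; N3-C9 is 1.49 Å long (bond order 0.94), N6-C2 is 1.66 Å long (0.82). At 99% of that stretch the path is not yet at its end: the energy there lies 5.1 kcal/mol above the minimum at the product end of the path. The calculation gives a -9.7 kcal/mol reaction energy in electronic energy between the minima at the two ends of the path at B3LYP-D3(BJ)/def2-SVP in the gas phase.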